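`Fc1cccc([N:3]=[N+:2]=[N-:5])c1.C=CC(=O)[CH:4]=[CH2:1]`

Five atoms make the ring I have to watch: N3, N2 and N5 of the azide, with C4 and C1 of one vinyl group of the ketone. I write the step down as drawn: `Fc1cccc([N:3]=[N+:2]=[N-:5])c1.C=CC(=O)[CH:4]=[CH2:1]>>C=CC(=O)[C@H:4]1[N:5]=[N:2][N:3](c2cccc(F)c2)[CH2:1]1`. As drawn, from left to right, this step is a 1,3-dipolar cycloaddition of an azide to an alkene.

Now I read the structures. N3 carries the fluorophenyl ring. N2 is the middle atom of the azide chain, with the formal plus charge. N5 is the terminal nitrogen, with the formal minus charge. C1 is a methylene end. C4 is the carbon joined to the carbonyl group, and the carbonyl carbon also bears a second vinyl group, which the drawing leaves untouched.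

Two bonds form: N3-C1 and N5-C4. Each joins one end of the azide chain to one carbon of the double bond. C1-C4 drops to a single bond, and N3-N2 drops to a single bond as well. N5 and N2 are drawn double-bonded on both sides of the arrow. So the ring in the drawn product holds three nitrogens and two carbons, with C4 still bearing the carbonyl group and N3 still bearing the aryl ring. That is the bookkeeping of the drawing. I commit to it and move on.

I fix my terms for the path. The setting, unless another is named: electronic energy, B3LYP-D3(BJ)/def2-SVP, the gas phase, with a barrier measured from the complex of the two partners. The charges are IAO charges and the bond orders are of Wiberg's kind, in the IAO basis.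

Where does the transition state lie? The transition state comes at 45% of the stretch of the path in which the bonds change.

The atoms to look at are the two pairs, N3 with C1 and N5 with C4. In the calculation, at 45% of the stretch of the path in which the bonds change, the electronic energy at B3LYP-D3(BJ)/def2-SVP in the gas phase is 16.8 kcal/mol above the complex of the two partners, with N3-C1 at 2.05 Å (bond order 0.38), N5-C4 at 2.25 Å (0.30).

How high is the barrier? The calculation gives a 16.8 kcal/mol barrier at B3LYP-D3(BJ)/def2-SVP in the gas phase, in electronic energy, above the complex of the two partners. Beside it stands a 20.4 kcal/mol barrier at ωB97M-V/def2-TZVP//B3LYP-D3(BJ)/def2-SVP in the gas phase, in electronic energy, above the complex of the two partners.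

And how far have the forming bonds come by bond order at the transition state? The two forming bonds have made 35% of their change in bond order at the transition state, on average: by that measure (under 40% early, over 60% late) it is early; where it lies on the way, in per cent of the stretch, is another measure.

The path has a single stage.

I stay on the same two pairs, N3 with C1 and N5 with C4. Then, on the computed path, at 97% of the stretch of the path in which the bonds change, the electronic energy at B3LYP-D3(BJ)/def2-SVP in the gas phase is 12.7 kcal/mol below the complex of the two partners, with N3-C1 at 1.52 Å (bond order 0.92), N5-C4 at 1.64 Å (0.88).

The path goes on beyond the point at 97% of that stretch: the energy there is still 8.3 kcal/mol above the minimum at the product end of the path. The step has a reaction energy of -21.0 kcal/mol at B3LYP-D3(BJ)/def2-SVP in the gas phase, in electronic energy, between the minima at the two ends of the path.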